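Question: in the step `Clc1ccc([C:5]#[N+:8][S-:1])cc1.c1coc([CH:6]=[CH2:4])n1>>Clc1ccc([C:5]2=[N:8][S:1][C@@H:6](c3ncco3)[CH2:4]2)cc1`, which bonds change at the reacting atoms, and how high is the barrier?

C5 carries a para-chlorophenyl ring and stands at one end of a chain of three atoms: C5 is triple-bonded to N8, and N8 is bonded to the terminal S1. As drawn, N8 bears a formal positive charge and S1 a formal negative charge. In the other partner, C6 and C4 share a carbon-carbon double bond. C6 carries one hydrogen and an oxazole ring, joined through the ring carbon that lies between the ring oxygen and the ring nitrogen. C4 is the methylene end, with two hydrogens.

The ends of the chain are C5 and S1, and the ends of the double bond are C6 and C4. Two ways of joining them can be drawn: C5 to C4 with S1 to C6, or C5 to C6 with S1 to C4. The product as drawn has C5 on the methylene end and S1 on the carbon that bears the oxazole ring. So C5-C4 forms and S1-C6 forms, in the same step. C5-N8 drops to a double bond, and C4-C6 drops to a single bond.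

The product holds a five-membered ring, with C5, N8, S1, C6 and C4 in that order around it. The formal charges on N8 and S1 are gone. C6 now has four different groups: hydrogen, S1, C4 and the oxazole ring, and the product is drawn with one configuration there. The height of the barrier remains to be answered.

Energies are electronic, at B3LYP-D3(BJ)/def2-SVP; the barrier is counted from the complex of the two partners; each number in a solvent rests on single points at the gas-phase geometries and is set against the gas phase; 0.5 kcal/mol or less counts as about the same. For the step as drawn the calculation gives a barrier of 12.4 kcal/mol in the gas phase. S1 and C5 are the two atoms of the chain that take up new bonds. In the conductor-like model acetonitrile lowers the barrier by 0.5 kcal/mol and toluene lowers it by 0.3 kcal/mol: both count as about the same as in the gas phase. The oxazole ring on C6 keeps all its bonds as drawn. In SMD acetonitrile lowers the barrier by 0.7 kcal/mol and toluene leaves it unchanged to the tenth of a kcal/mol: the second counts as about the same as in the gas phase. The chlorine on the aryl ring keeps its bond as well. The conductor-like model and SMD lie within 0.5 kcal/mol of each other in the barrier, for each solvent. By charge is meant the IAO charge. As drawn, C5 is the carbon bearing the para-chlorophenyl ring, N8 the nitrogen, S1 the sulfur, C6 the alkene carbon bearing the oxazole ring and C4 the methylene carbon; C5-C4 and S1-C6 form, C5-N8 drops to a double bond and C4-C6 drops to a single bond. At the transition state the labelled atoms bear about as much charge, signs aside, as at the reactant end of the path. Of every 100 steps computed alike whose labelled atoms bear about as much charge, signs aside, at the transition state, acetonitrile in the conductor-like model lowers the barrier in 51, leaves it about the same in 33 and raises it in 16: this step is one of the 33 with about the same barrier; in SMD acetonitrile lowers this step's barrier.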